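The forecaster thought of a trade on seeing `c1(O[c:1]2[cH:5][c:9](ccc2C#N)Cn2cncc2)ccc(OC)cc1.[CH3:4]>>c1ncn(C[C:9]2[C@@H:5]([CH3:4])[C:1](=C(C#N)C=C2)Oc2ccc(cc2)OC)c1`: the ring would give up its aromatic character and gain a carbon-carbon single bond. The change drawn is an attack of a small carbon radical at a carbon of a six-membered aromatic ring. The ring of the substrate carries the aryloxy oxygen on C1, the imidazolylmethyl group on C9 and a cyano group on the carbon next to C1; C5 lies between C1 and C9. In the product, C5 bears the methyl carbon C4 and a hydrogen.

The forecaster reasoned that the step should release energy overall and should face a real electronic barrier. It judged the methyl radical to be nearly neutral and slightly nucleophilic. The forecaster pictured spin spread over C1, C9 and the ring carbon para to C5. It reasoned that the aryloxy group could offer slight stabilisation through an oxygen lone pair, and that the imidazolylmethyl group should give mild stabilisation. The cyano group was expected to act only through its inductive pull, which should make the ring somewhat more receptive to a nucleophilic radical. Attack between two substituents should carry a small penalty. The forecaster expected these influences to nearly cancel, and it reasoned that the electronic barrier would stay close to that of a simple arene or slightly below it. It reasoned that bringing two separate species together at the standard state would cost translational and rotational entropy, and that this cost should add to the barrier. The forecaster expected an early transition state, with the forming bond C5-C4 long.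

Barriers count from the isolated molecules, in gas-phase free energy (298 K and 1 atm, Grimme's treatment of low modes). Both energies and geometries were produced by a neural network potential named OrbMol v2. The calculation arrives at a barrier of 19.5 kcal/mol. The blind forecast of 18.0 kcal/mol for the barrier proved 1.5 kcal/mol too low. The overall balance of the step is a reaction energy of -3.7 kcal/mol between the isolated, relaxed molecules of the two sides. The barrier comes from a single initial conformer.

The geometry comes next. The ring around C5 carries C5-C9 at 1.39 Å in the path's first minimum and C1-C5 measuring 1.39 Å at the path's reactant end. The same two ring bonds appear with a C5-C9 separation of 1.41 Å in the transition structure and C1-C5 measuring 1.41 Å at the saddle point. The ring then shows a C5-C9 distance of 1.51 Å at the path's product end and C1-C5 measuring 1.50 Å at the end of the path. For the forming bond, the optimised structures give C5-C4 at 1.55 Å at the product end and C5-C4 measuring 2.20 Å at the transition state. The forecast of 2.28 Å for C5-C4 lay 0.08 Å too long. The potential imitates ωB97M-V in def2-TZVPD. One shift fitted to DFT on like steps raised the energy of the separated reactants by four tenths of a kcal/mol.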